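Study notes, reading the groups at the reacting atoms off the drawing: `[CH:8]#[N+:5][CH2-:9].c1ccc(C[CH:1]=[CH2:7])cc1>>c1ccc(C[C@@H:1]2[CH2:9][N:5]=[CH:8][CH2:7]2)cc1`. As drawn, from left to right, this step is a 1,3-dipolar cycloaddition of a nitrile ylide to an alkene.

The nitrile ylide is a three-atom chain with nitrogen in the middle. C8 at one end carries one hydrogen and is triple-bonded to N5, which bears the formal positive charge. C9 at the other end is a methylene carbon with the formal negative charge. In the alkene, C7 is the terminal methylene end, with two hydrogens. C1 carries one hydrogen and the benzyl group, a methylene linker to a phenyl ring.

The product is one neutral molecule, a five-membered ring with a single nitrogen in it. Two bonds are new on the product side. C8-C7 forms between the ylide's one-hydrogen end and the alkene's terminal carbon. C9-C1 forms between the ylide's methylene end and the carbon that bears the benzyl group. C7-C1 drops to a single bond, and the carbon-nitrogen triple bond of the ylide is drawn as a double bond in the ring. No bond breaks outright as drawn. The formal charges on N5 and C9 are gone from the product. C1 is a stereocentre there, drawn as one enantiomer.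

The level is B3LYP-D3(BJ)/def2-SVP in the gas phase, for geometries and harmonic frequencies too; in this class two molecules become one; both reaction energies are differences between the separate, relaxed molecules of the two sides, product side less reactant side. A correction of +6.6 kcal/mol leads from this step's reaction energy of -71.1 kcal/mol in electronic energy to -64.5 kcal/mol with zero-point energy. Every vibration keeps some energy even at absolute zero, its zero-point energy; where two molecules join, part of their translation and rotation turns into new vibrations, which add to the product side's zero-point energy. Over all 22,029 computed steps in which two molecules become one, whatever their class, none larger than 28 non-hydrogen atoms, the corrections have their median at +4.5 kcal/mol; +3.4 kcal/mol to +5.6 kcal/mol holds four in five; for a similar step of a class not counted here: add 4.5 kcal/mol to its electronic reaction energy; margin 1.1 kcal/mol. That margin comes from the classes counted, most of them cycloadditions, and holds less often outside them. Set apart as this class, 262 counted steps show a median correction of +6.1 kcal/mol, with +5.6 kcal/mol to +6.6 kcal/mol for four in five; the step told here stands at the upper end of that range. The finer rule puts the reaction energy with zero-point energy of a further step of the class at its electronic reaction energy plus 6.1 kcal/mol, margin 0.5 kcal/mol, that range's farthest reach from its median; the two margins come from how far the corrections scatter; the error of the level itself is in neither. On this step, by the count of molecules alone, -71.1 kcal/mol plus 4.5 kcal/mol gives -66.6 kcal/mol, 2.1 kcal/mol from the computed -64.5 kcal/mol: outside the count's margin of 1.1 kcal/mol. By the class's rule the estimate is -71.1 kcal/mol plus 6.1 kcal/mol, or -65.0 kcal/mol: a gap of 0.5 kcal/mol to the computed -64.5 kcal/mol, inside that rule's margin of 0.5 kcal/mol; here the class's rule comes nearer.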